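`[CH:4]#[N+:9][CH2-:1].COC(=O)[CH:5]=[CH2:6]>>COC(=O)[C@@H:5]1[CH:4]=[N:9][CH2:1][CH2:6]1`

`[CH:4]#[N+:9][CH2-:1].c1ccc(C[CH:5]=[CH2:6])cc1>>c1ccc(C[C@H:5]2[CH:4]=[N:9][CH2:1][CH2:6]2)cc1`

The pair shown is made of two reactions of a single class: each time, from left to right as drawn, a 1,3-dipolar cycloaddition of a nitrile ylide to an alkene.

One group separates the two reactions: the methoxycarbonyl member carries a methoxycarbonyl group at the position where the benzyl member carries a benzyl group. On the left-hand side of each reaction stand two separate molecules: the nitrile ylide, with its atoms C4, N9 and C1 in a chain, and an alkene with the double bond C5-C6. On the right-hand side stands one molecule, built on a five-membered ring. The ring runs C5, C4, N9, C1, C6 and back to C5. It holds two bonds that the left-hand side lacks, C4-C5 and C1-C6. C5-C6 drops to a single bond. The carbon-nitrogen triple bond at C4 is a double bond on the right-hand side, and the formal charges on N9 and C1 are gone. On both sides the changed group stands on C5, itself an atom whose bonds change. In the methoxycarbonyl member the carbonyl carbon is bonded directly to C5. In the benzyl member a methylene carbon is bonded to C5, and the phenyl ring is bonded to that methylene carbon.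

Structures are not part of the comparison: reactants and products are those optimised at B3LYP-D3(BJ)/def2-SVP for both levels; gas phase and electronic energy are common to the four reaction energies; which member has the lower, that is the more negative, reaction energy is said only for differences above 1.0 kcal/mol; right-hand side less left-hand side, taken between the separate, relaxed molecules of the two sides: that is either member's reaction energy.

The reaction energies at B3LYP-D3(BJ)/def2-SVP are -69.6 kcal/mol (the methoxycarbonyl member) and -70.6 kcal/mol (the benzyl member), 1.0 kcal/mol from each other: no lower member is named.

At B3LYP-D3(BJ)/def2-TZVP the methoxycarbonyl member shows a reaction energy of -65.0 kcal/mol, the benzyl member one of -66.1 kcal/mol: the benzyl member is lower in reaction energy by 1.1 kcal/mol.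

Run the benzyl member's reaction forwards and the methoxycarbonyl member's backwards, on paper: the energy of that exchange is the benzyl member's reaction energy less the methoxycarbonyl member's.

The step from B3LYP-D3(BJ)/def2-SVP to B3LYP-D3(BJ)/def2-TZVP changes the reaction energy of the methoxycarbonyl member by +4.6 kcal/mol and that of the benzyl member by +4.5 kcal/mol; that takes the difference from -1.0 kcal/mol to -1.1 kcal/mol: a change of 0.1 kcal/mol.

For 328 counted pairs from 315 reactions of the class, this change of level shifts a reaction energy by 5.0 kcal/mol and the difference within a pair by 0.5 kcal/mol, median sizes; in eight pairs out of ten the difference changes by at most 1.1 kcal/mol; ranking is possible at B3LYP-D3(BJ)/def2-SVP for 225 pairs: at B3LYP-D3(BJ)/def2-TZVP the ranking comes out the same in 195, opposite in none, too close to call in 30; this pair was itself counted for the class.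

On a further pair from this class, the difference at B3LYP-D3(BJ)/def2-SVP serves as the estimate at B3LYP-D3(BJ)/def2-TZVP, to within 1.1 kcal/mol eight times out of ten; the ranking is kept in 195 of 225 ranked pairs; single reaction energies are shifted at least twice as much, 5.0 kcal/mol against 0.5 kcal/mol in the median; whether either level is right in itself, these counts do not say.

This pair: a change of 0.1 kcal/mol in the difference, within the 1.1 kcal/mol that covers eight pairs in ten; no ranking can be given at B3LYP-D3(BJ)/def2-SVP; at B3LYP-D3(BJ)/def2-TZVP the benzyl member is the lower.

How often such an estimate holds was counted on some computed cases of the class; for further cases it may hold less often.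

On the same geometries the more reliable ωB97M-V/def2-TZVP gives reaction energies of -75.6 kcal/mol for the methoxycarbonyl member and -76.4 kcal/mol for the benzyl member.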